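`C[C:2]1=[CH:6][CH2:9][S:4](=O)(=O)[CH2:1][CH:5]=[CH:3]1`

What actually sits around the sulfur? S4 carries two oxygens and is bonded to two methylene carbons, C9 and C1. C9 is joined to C6, and C6 is double-bonded to C2, which bears the methyl group. C1 is joined to C5, and C5 is double-bonded to C3, which bears only hydrogen. C2 and C3 are joined by a single bond. The ring as drawn has seven members.

The reaction as drawn is `C[C:2]1=[CH:6][CH2:9][S:4](=O)(=O)[CH2:1][CH:5]=[CH:3]1>>C/[C:2]([CH:6]=[CH2:9])=[CH:3]/[CH:5]=[CH2:1].O=[S:4]=O`. The step drawn here, read from left to right, is a cheletropic loss of sulfur dioxide from a 2,7-dihydrothiepine 1,1-dioxide to a hexa-1,3,5-triene whose middle double bond is cis along the chain. C9-S4 and C1-S4 break. C9-C6, C2-C3 and C5-C1 rise to double bonds, while C6-C2 and C3-C5 drop to single bonds.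

The forecaster reasoned that a thermal extrusion of this kind could run as one concerted passage, and it expected a single transition state. The forecaster reasoned that density or radical character developing at C9 would spread over C9, C6 and C2. It argued that the methyl group on C2 would stabilize that fragment. The forecaster thought the C1 side would have no such help. The forecaster concluded that C9-S4 would change before C1-S4. The forecaster judged the step strongly exothermic and the bonds to sulfur weak, and it expected an early transition state. The forecaster guessed a figure for the barrier as well.

Two conventions are needed before any of this can be tested. By bond order is meant the Wiberg bond order in the IAO basis, by charge the IAO charge. Barriers are counted from the minimum at the reactant end of the path; unless something else is named they are given in electronic energy, in the gas phase, at B3LYP-D3(BJ)/def2-SVP.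

How long are C9-S4 and C1-S4 partway up the climb? 26% into the stretch of the path in which the bonds change, the electronic energy at B3LYP-D3(BJ)/def2-SVP in the gas phase stands at 15.0 kcal/mol above the minimum at the reactant end of the path; C9-S4 is 2.20 Å long (bond order 0.48), C1-S4 is 1.96 Å long (0.62).

Where does the transition state lie? The transition state comes at 52% of the stretch of the path in which the bonds change. The blind forecast that the transition state would be early does not hold: judged by how far the bond changes have come at the transition state, 64% on average (under 40% early, over 60% late), the transition state is late; the per cent of the stretch says where it lies on the way, which is another measure.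

How high is the barrier over these breaking bonds? The calculation gives a barrier in electronic energy above the minimum at the reactant end of the path at ωB97M-V/def2-TZVP//B3LYP-D3(BJ)/def2-SVP in the gas phase that comes to 38.4 kcal/mol. Beside it stands a barrier in electronic energy above the minimum at the reactant end of the path at B3LYP-D3(BJ)/def2-SVP in the gas phase that comes to 21.3 kcal/mol. The blind forecast of 28.0 kcal/mol for the barrier in electronic energy above the minimum at the reactant end of the path at B3LYP-D3(BJ)/def2-SVP in the gas phase came out 6.7 kcal/mol too high.

How many stages are there between the two ends? The blind forecast that the path would run in one stage holds: the path runs in one stage.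

Do C9-S4 and C1-S4 change one after the other? C9-S4 reaches half of its change at 37% of the stretch of the path in which the bonds change, and C1-S4 reaches half of its change at 49% of that stretch. The blind forecast that C9-S4 would change before C1-S4 along the path has the numbers leaning its way: they put C9-S4 ahead, though not by enough on every measure for a firm call.

And at the saddle point itself, how long are C9-S4 and C1-S4? 52% into the stretch of the path in which the bonds change, the electronic energy at B3LYP-D3(BJ)/def2-SVP in the gas phase stands at 21.3 kcal/mol above the minimum at the reactant end of the path; C9-S4 is 2.50 Å long (bond order 0.21), C1-S4 is 2.24 Å long (0.35).

At 52% of that stretch the path is not yet at its end: the energy there lies 8.3 kcal/mol above the minimum at the product end of the path. The calculation closes with a reaction energy of 13.0 kcal/mol in electronic energy between the minima at the two ends of the path at B3LYP-D3(BJ)/def2-SVP in the gas phase. The forecaster's guess that the step would be strongly exothermic does not hold at this level: the step runs uphill. On the same geometries the more reliable ωB97M-V/def2-TZVP gives this step a reaction energy of +23.8 kcal/mol.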